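Notes to self on the loss of dihydrogen from `C[C@H:6]1[C@@H](C#N)[N:2]1[CH3:4]`. Start with what the drawing shows. The ring has three members: N2, C6 and a second carbon that carries the cyano group. C6 bears a methyl group and the hydrogen H6. N2 bears the methyl carbon C4, and H4 is one of the hydrogens on C4. With labels the step is `C[C@H:6]1[C@@H](C#N)[N:2]1[CH3:4]>>C[C:6]1=[N+:2]([CH2-:4])[C@@H]1C#N.[H][H]`. C6-H6 breaks, C4-H4 breaks, and H6-H4 forms, so a hydrogen molecule leaves. In the product `[CH2-:4][N+:2]1=[C:6](C)[C@H]1C#N` the nitrogen is drawn with a positive formal charge and a double bond to C6, and C4 is drawn as a carbanion. The reacting atoms H6, C6, N2, C4 and H4 make a ring of five atoms at the transition state.

What would one guess from the structures alone? The forecaster reasoned that the product would be costly, with its charge separation and its double bond inside the small ring. It reasoned that removing hydrogen from two ordinary bonds of carbon to hydrogen should be expensive in itself, so the barrier should be very high. The forecaster concluded that the transition state should lie close to the product side. On the sequence, the forecaster pictured H6 leaving with hydride character, pushed by the lone pair on nitrogen, while H4 would leave like a proton picked up by it. It therefore expected the contact between the two hydrogens to develop first and the rupture at C4 to come afterwards. The forecaster thought that this unevenness would split the path into two stages through the one transition state.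

Two conventions come next. For energies, barriers are counted from the minimum at the reactant end of the path; unless something else is named they are given in electronic energy, in the gas phase, at B3LYP-D3(BJ)/def2-SVP. For bonding, by bond order is meant the Wiberg bond order in the IAO basis.

Now walk the path from the reactant end. The thing to look at near the start of the stretch is the distance between the two hydrogens and the state of the two bonds holding them: at 1% of the stretch of the path in which the bonds change the electronic energy at B3LYP-D3(BJ)/def2-SVP in the gas phase is 28.9 kcal/mol above the minimum at the reactant end of the path, with H6-H4 at 1.62 Å (bond order 0.05), C4-H4 at 1.31 Å (0.89), C6-H6 at 1.18 Å (0.88).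

Next stop is the top. Where does it lie? The same three bonds are the ones to check there: at 53% of that stretch the energy is 82.1 kcal/mol, with H6-H4 at 0.89 Å (bond order 0.71), C4-H4 at 1.94 Å (0.23), C6-H6 at 1.76 Å (0.25). On the position of the top, the blind forecast that the transition state would be late holds: judged by how far the bond changes have come, the transition state is late.

How high is the climb? The calculation gives an 82.1 kcal/mol barrier in electronic energy above the minimum at the reactant end of the path at B3LYP-D3(BJ)/def2-SVP in the gas phase. With the second functional on the same geometry it gives a 91.3 kcal/mol barrier in electronic energy above the minimum at the reactant end of the path at ωB97M-V/def2-TZVP//B3LYP-D3(BJ)/def2-SVP in the gas phase. On the height, the blind forecast of 105.0 kcal/mol for the barrier in electronic energy above the minimum at the reactant end of the path at B3LYP-D3(BJ)/def2-SVP in the gas phase came out 22.9 kcal/mol too high.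

Do the bonds go one by one? For the pair that shares H6 the calculation finds that along the path C6-H6 and H6-H4 change together. On the shape of the path, the blind forecast that the path would run in two stages does not hold: along the path the bonds change in one stage. On the sequence at H4, the forecast that H6-H4 would change before C4-H4 along the path has the numbers leaning against it: they put C4-H4 slightly ahead, though not by enough on every measure for a firm call.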